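`C[CH:3]=[N+:4]=[N-:8].CS/[CH:9]=[CH:2]/C`

Study notes on one step, written for later me. On the diazo side, C3 carries a methyl group and one hydrogen and is double-bonded to N4, the central nitrogen, which has the formal positive charge. N4 is double-bonded to N8, the terminal nitrogen, which has the formal negative charge. On the alkene side, C9 and C2 are joined by the double bond. C9 carries the methylthio group and one hydrogen, and C2 carries a methyl group and one hydrogen. The step as drawn: `C[CH:3]=[N+:4]=[N-:8].CS/[CH:9]=[CH:2]/C>>CS[C@H:9]1[C@H:3](C)[N:4]=[N:8][C@@H:2]1C`. The step drawn here, read from left to right, is a 1,3-dipolar cycloaddition of a diazo compound to an alkene.

Comparing the two sides of the drawing: two bonds form, C3-C9 and N8-C2. C3-N4 drops to a single bond, and so does C9-C2. The new ring runs C9, C3, N4, N8, C2 and back to C9, which makes five ring atoms. The sulfur group stays on C9, now a ring carbon next to C3 and C2. The methyl groups stay on C3 and C2, on either side of the two ring nitrogens. The drawn product carries no formal charges, and C9, C3 and C2 are all stereocentres in it.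

Conventions for these notes: here the level is B3LYP-D3(BJ)/def2-SVP in the gas phase, energies are told in electronic energy and a barrier is measured from the complex of the two partners, save where something else is named. Also, by bond order is meant the Wiberg bond order in the IAO basis, by charge the IAO charge.

How long are C3-C9 and N8-C2 at a point partway up the climb? 26% into the stretch of the path in which the bonds change, the electronic energy at B3LYP-D3(BJ)/def2-SVP in the gas phase stands at 14.3 kcal/mol above the complex of the two partners; C3-C9 is 2.42 Å long (bond order 0.17), N8-C2 is 2.40 Å long (0.16). Where on this stretch does the transition state lie? 41% of the stretch of the path in which the bonds change lies before the transition state. How high is that saddle point? The calculation gives a barrier of 16.5 kcal/mol in electronic energy above the complex of the two partners at B3LYP-D3(BJ)/def2-SVP in the gas phase. Beside it stands a barrier of 17.9 kcal/mol in electronic energy above the complex of the two partners at ωB97M-V/def2-TZVP//B3LYP-D3(BJ)/def2-SVP in the gas phase. And how far have the two forming bonds got there, judged by bond order? At the transition state the two forming bonds stand, on average, at 33% of their change in bond order; under 40% counts as early and over 60% as late, so it is early; the per cent of the stretch measures something else, the place on the way. The path runs in one stage.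

Back to the atom pairs C3 with C9 and N8 with C2, now near the close of the stretch. 98% into the stretch of the path in which the bonds change, the electronic energy at B3LYP-D3(BJ)/def2-SVP in the gas phase stands at 20.6 kcal/mol below the complex of the two partners; C3-C9 is 1.61 Å long (bond order 0.94), N8-C2 is 1.66 Å long (0.88). The point at 98% of that stretch is not the path's end: its energy stands 8.3 kcal/mol above the minimum at the product end of the path. Overall the step has a reaction energy of -28.9 kcal/mol in electronic energy between the minima at the two ends of the path at B3LYP-D3(BJ)/def2-SVP in the gas phase. B3LYP-D3(BJ)/def2-SVP puts this step's reaction energy too high: on the same geometries ωB97M-V/def2-TZVP gives -37.0 kcal/mol.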